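Let us put the step on the board as drawn: `O=S(c1cc(Cl)cc(c1)Cl)(=O)N1CCC[C@H]1C(=O)N[C@@H]1[CH:4][C@H]2O[C@@H]1CC2.[CH:8](=[CH2:1])C#N>>[C@@H]1(N(S(=O)(c2cc(cc(Cl)c2)Cl)=O)CCC1)C(N[C@H]1[C@@H]2O[C@@H](CC2)[C@H:4]1[CH2:1][CH:8]C#N)=O`.

One bond has to be made, C4-C1, and we break none of the drawn bonds. C1-C8 becomes single. On the left, we see that C4 is a ring carbon of the substrate with one hydrogen and an open valence. The substrate's carbocycle has six members, and an oxygen bridges two of them. One ring neighbour of C4 bears the amide nitrogen, and the other is a bridgehead carbon bonded to that oxygen. In the acrylonitrile, C1 is the methylene end and C8 carries the cyano group. On the right, the open valence stands on C8, beside the cyano group, and C1 is a methylene between C8 and C4.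

In kind, the step is an addition of a carbon radical to an alkene that carries an acceptor group.

So we write our questions on the board. How close are C4 and C1 at the transition state? What has happened to the alkene bond in that structure? How high is the barrier, and where does the step finish in energy?

At the saddle point the calculation places C4-C1 at 2.33 Å at the transition state, alongside C1-C8 at 1.36 Å in the transition structure. Beside these numbers we set the alkene bond in the flanking structures, with C1-C8 of length 1.33 Å in the path's first minimum and C1-C8 at 1.49 Å in the path's last minimum. The new bond comes out as C4-C1 at 1.52 Å at the product end.

Now we turn to the energies, and here the zero is the complex of both partners, in gas-phase electronic energy. The neural network potential OrbMol v2 gave energies and geometries. How high is the barrier? The calculation finds a barrier of 6.3 kcal/mol. And where does the step finish? For this step we have a reaction energy of -31.8 kcal/mol between the minima at either end. A single conformer and arrangement of the partners was followed, and a lower one may exist. The potential aims to copy ωB97M-V in def2-TZVPD.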